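Two molecules meet in `[CH2:5]=[CH2:9].CC(C)(C)[N:1]=[CH2:8]>>[CH:5]#[CH:9].CC(C)(C)[NH:1][CH3:8]`. The first, `[CH2:5]=[CH2:9]`, is a two-carbon alkene whose carbons C5 and C9 each carry only hydrogens; H5 sits on C5 and H9 on C9. The second, `[CH2:8]=[N:1]C(C)(C)C`, holds a carbon-nitrogen double bond in which N1 bears a tert-butyl group and C8 is an unsubstituted methylene end.

Which bonds have to change? The products are `[CH:5]#[CH:9]` and `[CH3:8][NH:1]C(C)(C)C`, so both hydrogens pass from one molecule to the other. C5-H5 breaks and C8-H5 forms. C9-H9 breaks and N1-H9 forms. What remains of the alkene is drawn with a triple bond, and C8-N1 drops to a single bond.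

What shape does the saddle point take? Its reacting atoms are N1, C8, H5, C5, C9 and H9, and at the transition state they form a ring of six atoms.

How high is this saddle point, and where do the products lie against the starting molecules? An energy needs its convention stated once: the level is B3LYP-D3(BJ)/def2-SVP in the gas phase and the energies are given in electronic energy, unless something else is named; a barrier is counted from the separated molecules. On its own optimised structures the calculation finds a 51.9 kcal/mol barrier in electronic energy above the separated molecules at B3LYP-D3(BJ)/def2-SVP in the gas phase. For the two sides of the step it returns a 22.5 kcal/mol reaction energy in electronic energy between the separate, relaxed molecules of the two sides at B3LYP-D3(BJ)/def2-SVP in the gas phase.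

What does the barrier become at the other levels, each evaluated as a single point on those same optimised structures? The level closest in name comes next, and it yields a 57.5 kcal/mol barrier in electronic energy above the separated molecules at B3LYP/def2-SVP//B3LYP-D3(BJ)/def2-SVP in the gas phase. As for the difference, set against B3LYP-D3(BJ)/def2-SVP, B3LYP/def2-SVP//B3LYP-D3(BJ)/def2-SVP raises the barrier, counted from the separated molecules, by 5.6 kcal/mol, both in electronic energy in the gas phase. The reaction energy comes out as a 23.0 kcal/mol reaction energy in electronic energy between the separate, relaxed molecules of the two sides at B3LYP/def2-SVP//B3LYP-D3(BJ)/def2-SVP in the gas phase.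

What does the next level in the series say? Here the hydrogen transfer has a 58.0 kcal/mol barrier in electronic energy above the separated molecules at M06-2X/def2-TZVP//B3LYP-D3(BJ)/def2-SVP in the gas phase. In terms of the shift, set against B3LYP-D3(BJ)/def2-SVP, M06-2X/def2-TZVP//B3LYP-D3(BJ)/def2-SVP raises the barrier, counted from the separated molecules, by 6.0 kcal/mol, both in electronic energy in the gas phase. Between reactants and products there is an 18.1 kcal/mol reaction energy in electronic energy between the separate, relaxed molecules of the two sides at M06-2X/def2-TZVP//B3LYP-D3(BJ)/def2-SVP in the gas phase.

One level is left. For the same saddle point it delivers a 59.5 kcal/mol barrier in electronic energy above the separated molecules at ωB97M-V/def2-TZVP//B3LYP-D3(BJ)/def2-SVP in the gas phase. The two sides are separated by a 19.5 kcal/mol reaction energy in electronic energy between the separate, relaxed molecules of the two sides at ωB97M-V/def2-TZVP//B3LYP-D3(BJ)/def2-SVP in the gas phase. For the barrier, set against B3LYP-D3(BJ)/def2-SVP, ωB97M-V/def2-TZVP//B3LYP-D3(BJ)/def2-SVP raises the barrier, counted from the separated molecules, by 7.6 kcal/mol, both in electronic energy in the gas phase.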